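Reactant end of the path: two molecules, every bond still as drawn. The reaction, with labels on the reacting atoms, is `CCC(=O)[N-:3][N+:8](C)=[CH2:7].Cl[C:9]#[CH:6]>>CCC(=O)[N:3]1[N:8](C)[CH2:7][CH:6]=[C:9]1Cl`. As drawn, from left to right, this step is a 1,3-dipolar cycloaddition of an azomethine imine to an alkyne.

Take the azomethine imine `[CH2:7]=[N+:8](C)[N-:3]C(=O)CC` atom by atom. Its three-atom chain runs N3, N8, C7. N3 carries the formal minus charge and is bonded to N8 and to the carbonyl carbon of a propanoyl group. N8 carries the formal plus charge, bears a methyl group and is double-bonded to C7. C7 is a plain methylene end, with two hydrogens on it. So the two ends of the chain are unlike as drawn: one is a nitrogen with an acyl group on it, the other an unsubstituted carbon. The methyl group on N8 stands next to both ends, on the central atom of the chain.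

The alkyne `[CH:6]#[C:9]Cl` is chloroacetylene. C9 and C6 are joined by a triple bond, with chlorine on C9 and hydrogen on C6. So this partner is also unlike at its two ends: one carbon carries a halogen, the other a single hydrogen.

Now the bond changes, read off the two sides of the reaction. Two bonds form. C7-C6 joins the methylene carbon to the hydrogen-bearing alkyne carbon. N3-C9 joins the acylated nitrogen to the chlorine-bearing alkyne carbon. C7-N8 drops to a single bond, and C6-C9 drops to a double bond. Nothing is lost from the molecules: the nitrogen-nitrogen bond stays, and so do the chlorine, the methyl group and the propanoyl group, each on its original atom.

The product `CCC(=O)[N:3]1[C:9](Cl)=[CH:6][CH2:7][N:8]1C` has a five-membered ring, which runs N3, N8, C7, C6, C9 and back to N3. Both formal charges are gone. The one double bond in the ring lies between C6 and C9. C9 carries the chlorine and is bonded to N3, which still bears the propanoyl group. C6 keeps its hydrogen, C7 keeps its two hydrogens, and N8 keeps its methyl group.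

How far have the two forming bonds come at the saddle point, and where does that place this step among its class?

At B3LYP-D3(BJ)/def2-SVP in the gas phase: electronic energies, counted from the complex of the two partners; a bond's progress is the share made of its change in Wiberg bond order between the path's two ends. This step's barrier is 11.9 kcal/mol and its reaction energy -57.2 kcal/mol. The saddle point in numbers: C7-C6 2.20 Å (bond order 0.31) and N3-C9 2.49 Å (bond order 0.18). At the saddle point the two forming bonds have come 24% of their way on the mean; its class, 57 steps computed alike, has a median of 24%, with eight of ten from 23% to 26%: this step lies at that median. Of these steps the half with a reaction energy of -58.7 kcal/mol or under has its saddle points at a median of 24%, the other half at 25%: in this class the two halves do not part clearly; this step is of the less downhill half. Three classes computed alike, in the order of their median reaction energies, each with that median and with the median of how far the bonds have come at its saddle points: this step's own class, 57 steps: -58.7 kcal/mol, 24%; 174 steps of the kind a 6 pi electrocyclic ring closure: -22.7 kcal/mol, 40%; 408 steps of the kind a cheletropic loss of sulfur dioxide from a 3-sulfolene to a diene: +1.1 kcal/mol, 54%. At the more reliable ωB97M-V/def2-TZVP the median reaction energy for the cheletropic loss of sulfur dioxide from a 3-sulfolene to a diene would be about +14 kcal/mol in place of +1.1 kcal/mol.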